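The forecaster thought first of the alkyne, and it judged that triple bond only mildly activated. Here is the reaction you and I are looking at: `n1c2ccc(F)cc2sc1N(C[C:6]#[CH:4])c1nc2c(cc(OC)cc2)s1.c1c(OC)ccc(c1)[N:9]=[N+:5]=[N-:3]>>c1c(ccc2nc(N(C[c:6]3[n:9]([n:5][n:3][cH:4]3)-c3ccc(OC)cc3)c3sc4cc(ccc4n3)OC)sc12)F`. In kind, the step is a cycloaddition of an azide to a terminal alkyne that gives the 1,5-triazole. The forecaster was shown the drawings, the changing bonds, the method and what was asked, but no number.

Take the labels in hand. C4 is the terminal alkyne carbon, and C6 carries the methylene group, which is joined to a nitrogen bearing two benzothiazole rings. On the azide, N9 bears the anisyl ring and N3 is the terminal nitrogen. In the product C4 is bonded to N3 and C6 to N9.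

How high should the barrier be? The forecaster reasoned that the amine nitrogen would exert a weak inductive pull on the alkyne and offer no conjugation with it. It expected the methoxyphenyl group on the azide to do little for the barrier, since neither partner would be strongly polarised. It argued that the main cost would be the distortion needed to bend both azide and alkyne. That should give a barrier typical of a plain azide and alkyne pair.

The forecaster thought two effects would push it slightly higher. The methylene-amine arm would stand next to the aryl ring in this orientation. The reactants should also gain from contact between the anisyl ring and the benzothiazole rings, and some of that contact would be lost at the saddle point. The forecaster concluded with a figure a little above the typical one.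

And the two forming bonds? The forecaster expected C4-N3 at the terminal carbon to be the shorter of the pair. It reasoned that C6-N9 would be the longer one, with two substituted centres meeting there.

Now you can open the calculation. The scale is gas-phase electronic energy, from the complex of the two partners. The source of both energies and geometries is a neural network potential named OrbMol v2. The potential was fitted to ωB97M-V/def2-TZVPD. Geometries and energies both carry a correction from a small network trained on like steps at the potential's target DFT level.

So how high is it? This step has a barrier of 26.2 kcal/mol. The blind guess of 24.0 kcal/mol for the barrier proved 2.2 kcal/mol too low. What about the product side? There you get a reaction energy that comes to -65.1 kcal/mol between the two end minima. Just one starting arrangement and conformer of the partners was followed.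

Now look inside the saddle point. Bond orders (Wiberg) and charges come from GFN2-xTB. The two new bonds have a bond order of 0.30 for C4-N3 at the saddle and a bond order of 0.22 for C6-N9. In the alkyne and azide units you read a bond order of 2.57 for C4-C6, a bond order of 1.47 for N9-N5 and a bond order of 2.05 for N5-N3. For comparison, the product has C4-N3 at 1.36 Å at the path's product end and a C6-N9 distance of 1.36 Å at the product end of the path.

And the distances at the transition state? At the terminal carbon, the structure shows a C4-N3 separation of 2.07 Å at the transition state. The forecast of 2.07 Å for C4-N3 proved right to the printed digit. What of the other new bond? The optimised geometry gives C6-N9 of length 2.21 Å in the transition state. The forecast of 2.24 Å for C6-N9 ended up 0.03 Å too long.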